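Notes on this one, for later use. What the forecaster had to work with: the drawn structures, the bonds that change, the level, the medium and what was asked. What it lacked: every number of the calculation. The step as drawn is `COc1cccc([C:6](=[O:4])[N:3](C)[SiH3:1])c1>>COc1cccc(/[C:6]([O:4][SiH3:1])=[N:3]\C)c1`.

Reading left to right. On the left, Si1 sits on N3 and carries three hydrogens. N3 also bears a methyl group and is joined to C6. C6 carries O4 as a carbonyl oxygen, along with an aryl ring, and that ring has a methoxy group meta to C6. On the right, Si1 sits on O4, and the methyl group, the aryl ring and the three hydrogens on silicon are attached as before.

The step drawn here, read from left to right, is a 1,3-shift of a silyl group from nitrogen to oxygen.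

Bonds to keep track of, straight from the drawing: Si1-O4 forms and Si1-N3 breaks. N3-C6 rises to a double bond, and C6-O4 drops to a single bond.

Now the forecast, kept apart from anything computed. The forecaster pictured the silyl group sliding across the amide unit and staying attached throughout. It expected a transition state that closes Si1, N3, C6 and O4 into a ring. Silicon would carry partial bonds to both nitrogen and oxygen on top of its three hydrogens. The forecaster reasoned that silicon would tolerate this arrangement well. The forecaster judged that the barrier would sit in the ordinary range for comparable shifts. It reasoned that the symmetric ring would keep the transition state central. The breaking Si1-N3 bond was expected to be stretched moderately, and the forming Si1-O4 bond was expected to be comparably long. The forecaster concluded that the two partial bonds would be nearly balanced.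

Now the calculation, starting with the overall shape of the path. The path has a single stage.

Take the breaking bond next. The optimised structures have Si1-N3 at 1.80 Å at the reactant end of the path and Si1-N3 at 2.01 Å at the transition state. The forecast of 2.08 Å for Si1-N3 was 0.07 Å too long, which counts as a hit.

On the forming side, the computed structure has Si1-O4 at 1.91 Å. The forecast of 1.98 Å for Si1-O4 was 0.07 Å too long, which counts as a hit. The path then closes with Si1-O4 at 1.72 Å at the product end of the path.

How far have the bonds come? For that question, by bond order is meant the Wiberg bond order in the IAO basis, by charge the IAO charge, at B3LYP-D3(BJ)/def2-SVP. The two bonds at silicon stand with a bond order of 0.47 for Si1-O4 at the transition state and a bond order of 0.47 for Si1-N3. The two bonds of the carbon framework stand with a bond order of 1.52 for N3-C6 and a bond order of 1.25 for C6-O4.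

Charges, each atom beside itself. The nitrogen end has -0.43 e on N3 at the reactant end of the path and -0.34 e on N3 at the transition state. The oxygen end has -0.49 e on O4 at the reactant end of the path and -0.54 e on O4 at the transition state. Silicon has 0.75 e on Si1 at the reactant end of the path and 0.79 e on Si1 at the transition state.

Back to the bond orders, as progress. Si1-O4 has made 60% of its change in bond order, and Si1-N3 has made 46% of its change in bond order. On average the two forming and breaking bonds stand at 53% of their change in bond order. The blind forecast that the transition state would be central holds: the transition state is central.

Energy comes last in these notes. Unless something else is named, an energy here is an electronic energy with zero-point energy at ωB97M-V/def2-TZVP on geometries from B3LYP-D3(BJ)/def2-SVP in the gas phase, and a barrier is counted from the reactant at its lowest located minimum. The step as a whole carries a reaction energy of 3.0 kcal/mol in electronic energy with zero-point energy between the separate, relaxed molecules of the two sides at ωB97M-V/def2-TZVP//B3LYP-D3(BJ)/def2-SVP in the gas phase. For the climb itself, the calculation arrives at a barrier in electronic energy with zero-point energy above the reactant at its lowest located minimum at ωB97M-V/def2-TZVP//B3LYP-D3(BJ)/def2-SVP in the gas phase that comes to 9.2 kcal/mol. The blind forecast of 20.0 kcal/mol for the barrier in electronic energy with zero-point energy above the reactant at its lowest located minimum at ωB97M-V/def2-TZVP//B3LYP-D3(BJ)/def2-SVP in the gas phase was 10.8 kcal/mol too high.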